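On the left of `C[S:3]c1cc(F)cc(F)c1.C1CC1[C:7](=[O:2])[O:1][OH:9]>>C[S@:3](c1cc(F)cc(F)c1)=[O:9].C1CC1[C:7]([OH:2])=[O:1]`, S3 carries a methyl group and a phenyl ring with two fluorine atoms, each meta to S3, while O9 is bound to H9 and to O1, and O1 is bound to C7, the carbon that also bears the carbonyl oxygen O2 and a three-membered carbon ring. As drawn, from left to right, this step is an oxidation of a sulfide or thiophene at sulfur by a peracid.

Comparing the two sides of the drawing, S3-O9 forms and H9-O2 forms, while O9-H9 breaks and O9-O1 breaks. In the acid that remains, O1-C7 rises to a double bond and C7-O2 drops to a single bond. The saddle point and the minima on both sides were optimised at B3LYP-D3(BJ)/def2-SVP in gas phase, and every other level named here is a single point on those geometries. How high is the barrier of this step, and how far does that number differ from level to level? How much energy lies between the two sides? Which level comes closest to the true values is a question that this one saddle point leaves open.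

Throughout, energies are given in electronic energy at B3LYP-D3(BJ)/def2-SVP in the gas phase, unless something else is named, and a barrier is counted from the separated molecules.

The shifts come first, one level at a time. Going from B3LYP-D3(BJ)/def2-SVP to M06-2X/6-311+G(d,p)//B3LYP-D3(BJ)/def2-SVP, in electronic energy in the gas phase, raises the barrier, counted from the separated molecules, by 12.4 kcal/mol. In the next case, going from B3LYP-D3(BJ)/def2-SVP to ωB97X-D/6-311+G(d,p)//B3LYP-D3(BJ)/def2-SVP, in electronic energy in the gas phase, raises the barrier, counted from the separated molecules, by 8.7 kcal/mol. Keeping that name and taking the other basis set, going from B3LYP-D3(BJ)/def2-SVP to ωB97X-D/def2-TZVP//B3LYP-D3(BJ)/def2-SVP, in electronic energy in the gas phase, raises the barrier, counted from the separated molecules, by 11.4 kcal/mol. The series continues as follows: going from B3LYP-D3(BJ)/def2-SVP to ωB97M-V/def2-TZVP//B3LYP-D3(BJ)/def2-SVP, in electronic energy in the gas phase, raises the barrier, counted from the separated molecules, by 11.1 kcal/mol. Finally, going from B3LYP-D3(BJ)/def2-SVP to PBE0-D3(BJ)/def2-TZVP//B3LYP-D3(BJ)/def2-SVP, in electronic energy in the gas phase, raises the barrier, counted from the separated molecules, by 4.8 kcal/mol.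

The barriers themselves stand in the same order. The computed starting point for all these shifts is a 7.3 kcal/mol barrier in electronic energy above the separated molecules at B3LYP-D3(BJ)/def2-SVP in the gas phase. From there, the calculation opens with a 19.7 kcal/mol barrier in electronic energy above the separated molecules at M06-2X/6-311+G(d,p)//B3LYP-D3(BJ)/def2-SVP in the gas phase. Next stands a 16.0 kcal/mol barrier in electronic energy above the separated molecules at ωB97X-D/6-311+G(d,p)//B3LYP-D3(BJ)/def2-SVP in the gas phase. Then comes an 18.7 kcal/mol barrier in electronic energy above the separated molecules at ωB97X-D/def2-TZVP//B3LYP-D3(BJ)/def2-SVP in the gas phase. The fourth entry is an 18.4 kcal/mol barrier in electronic energy above the separated molecules at ωB97M-V/def2-TZVP//B3LYP-D3(BJ)/def2-SVP in the gas phase. The series closes with a 12.1 kcal/mol barrier in electronic energy above the separated molecules at PBE0-D3(BJ)/def2-TZVP//B3LYP-D3(BJ)/def2-SVP in the gas phase.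

The energy between the two sides remains, taken in the same order of levels. For the level of the geometries, the calculation has a reaction energy in electronic energy between the separate, relaxed molecules of the two sides at B3LYP-D3(BJ)/def2-SVP in the gas phase that comes to -28.3 kcal/mol. The first single point brings a reaction energy in electronic energy between the separate, relaxed molecules of the two sides at M06-2X/6-311+G(d,p)//B3LYP-D3(BJ)/def2-SVP in the gas phase that comes to -31.5 kcal/mol. Next stands a reaction energy in electronic energy between the separate, relaxed molecules of the two sides at ωB97X-D/6-311+G(d,p)//B3LYP-D3(BJ)/def2-SVP in the gas phase that comes to -32.4 kcal/mol. Then comes a reaction energy in electronic energy between the separate, relaxed molecules of the two sides at ωB97X-D/def2-TZVP//B3LYP-D3(BJ)/def2-SVP in the gas phase that comes to -42.4 kcal/mol. The fourth entry is a reaction energy in electronic energy between the separate, relaxed molecules of the two sides at ωB97M-V/def2-TZVP//B3LYP-D3(BJ)/def2-SVP in the gas phase that comes to -41.8 kcal/mol. The series closes with a reaction energy in electronic energy between the separate, relaxed molecules of the two sides at PBE0-D3(BJ)/def2-TZVP//B3LYP-D3(BJ)/def2-SVP in the gas phase that comes to -42.0 kcal/mol.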